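Beside the reacting atoms sit a ring carbon with an ethoxy group and a methyl group, and a methylene group: `CCO[C@]1(C)C[C@@H:5]2[C:3](=O)[O:6][C@H:2]1[CH:1]=[CH:7]2>>O=[C:3]=[O:6].CCO[C@]1(C)C[CH:5]=[CH:7][CH:1]=[CH:2]1`. As drawn, from left to right, this step is a retro-Diels-Alder loss of carbon dioxide from the bicyclic adduct of a 2-pyrone and an alkene.

What does the reactant hold at its reacting atoms? C2 carries one hydrogen and is bonded to O6, to C1 and to the ring carbon with the ethoxy and methyl groups. C5 carries one hydrogen and is bonded to C3, to C7 and to the methylene carbon. C3 and O6 form the ester bridge between C5 and C2, with a carbonyl oxygen on C3. C1 and C7 each carry one hydrogen and share the one carbon-carbon double bond of the reactant.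

Which bonds are lost? C5-C3 breaks, and C2-O6 breaks. The bridge leaves as `O=[C:3]=[O:6]`, in which O6-C3 rises to a double bond.

What becomes of the carbons left behind? The other product is `CCO[C@@]1(C)[CH:2]=[CH:1][CH:7]=[CH:5]C1`, with a ring of six carbons. In it C5-C7 rises to a double bond, C1-C2 rises to a double bond, and C7-C1 drops to a single bond.

A solvent model enters by single points alone, on the geometries optimised in the gas phase; the level is B3LYP-D3(BJ)/def2-SVP throughout, and the kind of energy is electronic; a barrier is counted from the reactant at its lowest located minimum. For this step a barrier of 31.9 kcal/mol in a conductor-like polarizable continuum model of acetonitrile stands beside one of 32.2 kcal/mol in the SMD (solvation model based on density) continuum model of acetonitrile: a change of +0.3 kcal/mol. Taking the 400 counted steps of the class together, a median shift of +0.3 kcal/mol is found, and a span of +0.1 kcal/mol to +0.4 kcal/mol for eight of ten; this step is one of the counted; it lies within that span. Should a further step of the class come up, the barrier in the SMD model of acetonitrile is estimated as the one in the conductor-like model of acetonitrile plus 0.3 kcal/mol, plus or minus 0.2 kcal/mol (so far does the span reach from its median); what the margin covers is the shift's spread among the counted steps, not a model's error; with 0.2 kcal/mol of margin on 0.3 kcal/mol, eight cases of ten share the sign of the shift, while its size runs from +0.1 kcal/mol to +0.4 kcal/mol. For the step at hand, 31.9 kcal/mol plus 0.3 kcal/mol gives 32.2 kcal/mol, the very value computed in the SMD model of acetonitrile, to the tenth; the barrier in the conductor-like model of acetonitrile, left as it is, lies 0.3 kcal/mol from the value computed in the SMD model of acetonitrile. On the same geometries the more reliable ωB97M-V/def2-TZVP puts this step's gas-phase barrier 7.1 kcal/mol higher than B3LYP-D3(BJ)/def2-SVP does.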